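Take `C1CC([CH2:5][CH2:3][O:9][CH:2]=[O:7])C1>>[OH:7][CH:2]=[O:9].C1CC([CH:5]=[CH2:3])C1`: which bonds have to be made and broken? You make one, H5-O7, and you break two, H5-C5 and C3-O9. The step drawn here, read from left to right, is an ester pyrolysis (syn elimination of an acid from a carboxylic or carbonic ester).

What stands on the left? One molecule, `[O:7]=[CH:2][O:9][CH2:3][CH2:5]C1CCC1`, a formate ester with a cyclobutylethyl chain on its oxygen: O9 links C3 to the formyl carbon C2, and O7 is the carbonyl oxygen on C2. And on the right? Two molecules, formic acid `[O:9]=[CH:2][OH:7]` and vinylcyclobutane `[CH2:3]=[CH:5]C1CCC1`. In the acid, the former H5 sits on O7 and O9 is the carbonyl oxygen: O9-C2 rises to a double bond, and C2-O7 drops to a single bond. In the alkene, C5-C3 rises to a double bond. Where does H5 come from? It comes from C5, the carbon bonded to C3, and C5 is also the carbon that carries the cyclobutyl group. C2 carries a single hydrogen, the formyl one. How large is the ring at the transition state? H5, C5, C3, O9, C2 and O7 make a ring of six atoms.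

A reaction energy here is the product side's energy less the reactant side's, taken between the separate, relaxed molecules of the two sides; in this class one molecule becomes two; energies, geometries and harmonic frequencies alike come from B3LYP-D3(BJ)/def2-SVP, gas phase. A correction of -3.5 kcal/mol leads from this step's reaction energy of 20.5 kcal/mol in electronic energy to 17.0 kcal/mol with zero-point energy. Zero-point energy is what vibrations hold even at absolute zero; one molecule ends as two, so some vibrations have turned into free motion, and the product side holds less zero-point energy. Across all classes, over 8,144 computed steps in which one molecule becomes two (none larger than 24 non-hydrogen atoms), -3.8 kcal/mol is the median correction, and from -5.0 kcal/mol to -2.4 kcal/mol lie four in five; without a class to go by, the estimate is the electronic reaction energy less 3.8 kcal/mol, give or take 1.4 kcal/mol. In this class by itself 226 steps are counted: a median correction of -3.0 kcal/mol, with four in five from -3.5 kcal/mol to -2.4 kcal/mol; this step's own correction lies at the lower end of that range. On a further step of the class the estimate of the reaction energy with zero-point energy is its electronic reaction energy less 3.0 kcal/mol, give or take 0.6 kcal/mol, as far as that range reaches from the median; what the margin covers is the correction's spread, not the error of a reaction energy. Here the rule by the count of molecules yields 16.7 kcal/mol and the calculation 17.0 kcal/mol: a gap of 0.3 kcal/mol, inside that rule's margin of 1.4 kcal/mol. With the class known, 20.5 kcal/mol less 3.0 kcal/mol comes to 17.5 kcal/mol, which leaves 0.5 kcal/mol to the computed 17.0 kcal/mol, inside the class's margin of 0.6 kcal/mol; here the coarser rule comes nearer.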